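The forecaster could see the two drawn molecules, the list of bonds that change, and the method to be used. It could see no energy, no length and no bond order from the calculation. What stood on the page was this: partner A is `N#C[C:6]#[N+:9][O-:8]`, which bears C6, O8 and N9, and partner B is `[CH2:7]=[C:4](CC)C(=O)OC`, which bears C4 and C7. In partner A, C6 carries a cyano group and is joined through N9 to the terminal oxygen O8. In partner B, C4 carries an ethyl group and a methyl ester, and C7 is a plain methylene end. C6-C4 forms and O8-C7 forms, so a ring closes, and the product `CC[C@@:4]1(C(=O)OC)[CH2:7][O:8][N:9]=[C:6]1C#N` holds C4 as a carbon with four carbon neighbours.

From these drawings the forecaster reasoned that the ring would close in one go. The forecaster thought that the cyano group would pull electrons out of partner A, and it thought that the ester would do the same to partner B. Two partners of that kind should not pair ideally, the forecaster argued, so the barrier should not be tiny. Against that, the forecaster judged additions of this type to be easy by nature. On the lengths, the forecaster expected the bond to the fully substituted C4 to be the more reluctant one. It therefore guessed a longer distance for C6-C4 than for O8-C7 at the top of the climb. With distances of that size the forecaster pictured a transition state that would be central.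

Now to the optimised structures, geometry before anything else. At the saddle point the reacting atoms form a ring of five atoms, with the ester carbonyl group s-cis to the C4-C7 double bond, and the path runs in one stage. The carbon-carbon contact comes out with C6-C4 at 2.26 Å at the transition state, against C6-C4 at 1.53 Å at the product end of the path. On this distance, the blind forecast of 2.32 Å for C6-C4 at the transition state was 0.06 Å too long, which counts as a hit. The oxygen end of partner A stands with O8-C7 at 2.25 Å, and the finished bond has O8-C7 at 1.45 Å at the product end of the path. The blind forecast of 2.22 Å for O8-C7 at the transition state was 0.03 Å too short, which counts as a hit.

How far along are the bonds at that point? A word on the measure is needed here: bond orders are Wiberg bond orders in the IAO basis and charges are IAO charges, at B3LYP-D3(BJ)/def2-SVP. By that measure the bond order of C6-C4 at the transition state, 0.26, and that of O8-C7, 0.25, are about the same. The alkene bond of partner B shows a bond order of 1.57 for C4-C7 at the transition state, and inside partner A the calculation finds a bond order of 1.99 for C6-N9 and a bond order of 1.47 for N9-O8. The two forming bonds have made 27% of their change in bond order on average. As for where the saddle point lies on the way, the blind forecast that the transition state would be central does not hold: this is an early transition state.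

The flow of electrons between the two molecules is the next thing a bench chemist asks about. On the orbital side, the gap from the HOMO of partner B to the LUMO of partner A at B3LYP-D3(BJ)/def2-SVP, 5.1 eV, is smaller than the gap from the HOMO of partner A to the LUMO of partner B at B3LYP-D3(BJ)/def2-SVP, 7.2 eV. In charge, partner A has taken up 0.07 e of charge at the transition state.

Then the energies, which need their convention stated: unless something else is named, an energy here is an electronic energy at ωB97M-V/def2-TZVP on geometries from B3LYP-D3(BJ)/def2-SVP in the gas phase, and a barrier is counted from the complex of the two partners. A look at the price of bending each molecule comes before the barrier itself. For the two shapes, the electronic distortion energy of partner A at B3LYP-D3(BJ)/def2-SVP in the gas phase, 20.8 kcal/mol, is larger than that of partner B, 4.6 kcal/mol. Between the bent molecules there is an electronic interaction energy of -16.7 kcal/mol between the two distorted partners at the transition state at B3LYP-D3(BJ)/def2-SVP in the gas phase. In the books of that analysis, the 20.8 kcal/mol of electronic energy to distort partner A, the 4.6 kcal/mol of electronic energy to distort partner B and the electronic interaction energy of -16.7 kcal/mol between them add up to the barrier of 8.7 kcal/mol in electronic energy above the separated molecules at B3LYP-D3(BJ)/def2-SVP in the gas phase. The ring closure ends with a reaction energy in electronic energy between the minima at the two ends of the path at ωB97M-V/def2-TZVP//B3LYP-D3(BJ)/def2-SVP in the gas phase that comes to -44.6 kcal/mol. The climb to the saddle point is a 17.3 kcal/mol barrier in electronic energy above the complex of the two partners at ωB97M-V/def2-TZVP//B3LYP-D3(BJ)/def2-SVP in the gas phase. For this height, the blind forecast of 13.0 kcal/mol for the barrier in electronic energy above the complex of the two partners at ωB97M-V/def2-TZVP//B3LYP-D3(BJ)/def2-SVP in the gas phase was 4.3 kcal/mol too low.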